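Student: What does this step do, atom by atom, and what barrier comes with it?

Tutor: Let us take the drawing as it stands: `c1ccc([C:10]([CH:2]=[C:4]=[O:9])=[O:6])cc1.Cl[C:3]#[CH:8]>>Cl[c:3]1[o:6][c:10](-c2ccccc2)[cH:2][c:4](=[O:9])[cH:8]1`. As drawn, from left to right, this step is a [4+2] cycloaddition of an alpha-oxoketene with an alkyne to a 4H-pyran-4-one.

Look at the reacting atoms and their neighbours. In the oxoketene, C10 carries the phenyl group and a double bond to the carbonyl oxygen O6, and a single bond joins it to C2. C2 bears one hydrogen and a double bond to C4, and C4 is in turn double-bonded to O9. The chain O6, C10, C2, C4 has O6 and C4 as its two ends. In the alkyne, C3 bears the chlorine and C8 bears a hydrogen, with a triple bond between them. Two bonds form: O6-C3 joins the carbonyl oxygen to the chlorine-bearing carbon, and C4-C8 joins the ketene carbon to the hydrogen-bearing carbon. The new ring has six atoms, with O6 as its ring oxygen. In the drawing, C10-C2 rises to a double bond, O6-C10 and C2-C4 each drop to a single bond, and C3-C8 drops from a triple to a double bond.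

One level serves throughout, B3LYP-D3(BJ)/def2-SVP, and the energies are electronic; the geometries are those optimised in the gas phase, and a solvent model enters by single-point energies on them; as its zero a barrier has the separated molecules. The barrier of this step is 15.0 kcal/mol in the gas phase, 17.5 kcal/mol in a conductor-like polarizable continuum model of acetonitrile, and the shift is +2.5 kcal/mol. Taking the 277 counted steps of the class together, the barrier shifts by a median of +2.6 kcal/mol, in eight of ten steps by +1.4 kcal/mol to +3.3 kcal/mol; this step, itself counted, lies within that span. If a further step of this class is in question, the barrier in the gas phase plus 2.6 kcal/mol serves as the estimate of the one in the conductor-like model of acetonitrile, the margin being 1.2 kcal/mol, the farthest that the span runs from its median; the margin speaks of the shift alone and leaves open whether the continuum model is right. Worked through for this step, 15.0 kcal/mol plus 2.6 kcal/mol equals 17.6 kcal/mol; in the conductor-like model of acetonitrile the calculation finds 17.5 kcal/mol; the two lie 0.1 kcal/mol apart, inside the margin; with nothing added the gap would be 2.5 kcal/mol. With the geometries unchanged, a better level, ωB97M-V/def2-TZVP, gives this step a gas-phase barrier of 22.8 kcal/mol.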